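Looking at `[CH3:6][OH:8].COC[C:4](c1ccco1)=[O:9]>>[CH2:6]=[O:8].COC[C@H:4](c1ccco1)[OH:9]`, how far along its path does the saddle point of this step lie, and where does that stand among steps of its kind?

Two bonds have to be made, H6-C4 and H8-O9, and two have to be broken, H6-C6 and O8-H8. As drawn, from left to right, this step is an uncatalysed transfer of two hydrogens from an alcohol to a carbonyl group.

Take the alcohol, `[CH3:6][OH:8]`, which is methanol. Its carbon, C6, carries three hydrogens and the oxygen O8, and O8 carries H8. Of the three hydrogens on C6, H6 is the one that moves; the other two stay where they are. So this molecule gives up one hydrogen from its carbon and one from its oxygen.

The other molecule, `COC[C:4](=[O:9])c1ccco1`, is a ketone. Its carbonyl carbon C4 is double-bonded to O9 and has two substituents. One is a furan ring, joined to C4 through the ring carbon that stands beside the ring oxygen. The other is a methoxymethyl group: a methylene carbon on C4, then an ether oxygen, then a methyl group. The furan is a five-membered ring with one oxygen in it. The ether oxygen is separated from C4 by that methylene carbon alone.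

On the other side of the arrow, the former H6 stands on C4 and the former H8 stands on O9. C4-O9 drops to a single bond, and C6-O8 rises to a double bond. What remains of methanol is `[CH2:6]=[O:8]`, formaldehyde, with C6 carrying its two remaining hydrogens and O8 carrying none. The ketone has become the secondary alcohol `COC[C@@H:4]([OH:9])c1ccco1`. C4 now bears four different groups: the former H6, the hydroxyl group made of O9 and the former H8, the furan ring and the methoxymethyl group. It is a stereocentre, drawn as a single configuration. Six bonds change in this one step: four that form or break, and two that change order.

At B3LYP-D3(BJ)/def2-SVP in the gas phase: electronic energies, counted from the complex of the two partners; a bond's progress is the share made of its change in Wiberg bond order between the path's two ends. 36.2 kcal/mol is the barrier, +14.3 kcal/mol the reaction energy. At the saddle point H6-C4 measures 1.36 Å (bond order 0.44), H8-O9 measures 1.14 Å (bond order 0.50), H6-C6 measures 1.33 Å (bond order 0.47) and O8-H8 measures 1.26 Å (bond order 0.37). On the mean the four forming and breaking bonds have come 53% of their way at the saddle point; the 125 steps of its class computed alike show a median of 51%, eight of ten between 48% and 53%: this step lies at the upper edge of that span, within a point of its end. Halved at the median of their reaction energies, +6.0 kcal/mol, these steps show a median of 50% at the saddle points of the less uphill half and of 52% in the other half: in this class the bonds have come less far at the saddle points of the less uphill steps; this step is of the more uphill half. Beside two other classes computed alike, from the most downhill on, each with its median reaction energy and the median of how far the bonds have come at its saddle points: a 1,3-dipolar cycloaddition of a nitrile ylide to an alkyne, 94 steps: -88.7 kcal/mol, 18%; a 1,3-dipolar cycloaddition of a diazo compound to an imine, 60 steps: -14.4 kcal/mol, 38%; this step's class, 125 steps: +6.0 kcal/mol, 51%. In this step's class the bonds have come within 3 points of the class's median in eight of ten or more of the steps: so much to allow for on a next step of the class; less far the less uphill that next step is.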